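`C/[N:3]=[N+:1](\C)[N-:8]C(=O)C(F)(F)F.C[CH:5]=[CH2:2]>>C[N:3]1[N:1](C)[N:8](C(=O)C(F)(F)F)[CH2:2][C@@H:5]1C`

`C/[N:3]=[N+:1](\C)[N-:8]C(=O)C(F)(F)F.N#CC[CH:5]=[CH2:2]>>C[N:3]1[N:1](C)[N:8](C(=O)C(F)(F)F)[CH2:2][C@H:5]1CC#N`

The two reactions shown share their class: either one, taken from left to right as drawn, is a 1,3-dipolar cycloaddition of an azimine to an alkene.

The azimine on the left-hand side is the same in both reactions: a chain of three nitrogens, N3, N1 and N8, with a double bond N3-N1, a methyl group on N3 and another on N1, a formal positive charge on N1, and a formal negative charge on N8, which carries the trifluoroacetyl group. Its partner in each case is a terminal alkene with the double bond C5-C2, in which C2 is a methylene end and C5 carries one substituent. On the right-hand side of each reaction stands one neutral molecule, a saturated five-membered ring of N3, N1, N8, C2 and C5. The right-hand side has two bonds that the left-hand side lacks: N3-C5 and N8-C2 form, and they close the ring. N3-N1 drops to a single bond, C5-C2 drops to a single bond, and the formal charges on N1 and N8 are gone. The one group that is changed stands on C5. In the methyl member it is a methyl group; in the cyanomethyl member it is a cyanomethyl group, a methylene carbon bonded to C5 and bearing the cyano group. On both sides of each reaction this group sits directly on C5, an atom whose bonds change, and the cyano group lies one carbon further off.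

Both reaction energies are defined alike: the difference between the separate, relaxed molecules of the two sides, with the left-hand side subtracted; the same structures, optimised at B3LYP-D3(BJ)/def2-SVP, are used for both kinds of energy, and the harmonic frequencies come from that level; lower means more negative or less positive, and a lower member is named only where the two differ by more than 1.0 kcal/mol; neither the level nor the medium changes: each number is a reaction energy at B3LYP-D3(BJ)/def2-SVP in the gas phase; zero-point correction means adding, for each molecule, the energy that its harmonic vibrations keep at absolute zero.

Taken in electronic energy, the reaction energy is -44.8 kcal/mol in the methyl member's case and -46.9 kcal/mol in the cyanomethyl member's, so that the cyanomethyl member lies 2.1 kcal/mol lower.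

In the zero-point-corrected energy the reaction energy of the methyl member is -39.7 kcal/mol and that of the cyanomethyl member -41.9 kcal/mol; the difference comes to 2.2 kcal/mol, and the lower value belongs to the cyanomethyl member.

The difference, the cyanomethyl member's reaction energy less the methyl member's, is what a formal exchange would cost or give: the cyanomethyl member's reaction forwards together with the methyl member's backwards.

The shifts from electronic energy to the zero-point-corrected energy are +5.1 kcal/mol (the methyl member) and +5.0 kcal/mol (the cyanomethyl member); the difference reads -2.1 kcal/mol in electronic energy and -2.2 kcal/mol in the zero-point-corrected energy and so changes by 0.1 kcal/mol.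

The count for this class covers 289 pairs built from 214 reactions: this change of the kind of energy shifts a reaction energy by 4.7 kcal/mol and the difference within a pair by 0.2 kcal/mol, median sizes; in eight pairs out of ten the difference changes by at most 0.5 kcal/mol; 224 pairs can be ranked in electronic energy, and in the zero-point-corrected energy the ranking is unchanged in 217, reversed in none and lost, as too close, in 7; that count includes this pair.

On a further pair from this class, the difference in electronic energy is kept as the estimate in the zero-point-corrected energy, with 0.5 kcal/mol either way covering eight cases out of ten; in 217 of the 224 ranked pairs the lower member stays the same; the 0.2 kcal/mol of a difference compares with 4.7 kcal/mol for a reaction energy on its own: at least double; agreement between the two settings is counted; the accuracy of the harmonic treatment is a separate matter.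

In this pair the difference changes by 0.1 kcal/mol, within the rule's 0.5 kcal/mol; the cyanomethyl member stays the lower member, in electronic energy and in the zero-point-corrected energy.

How often such an estimate holds was counted on some computed cases of the class; for further cases it may hold less often.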